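The bonds to account for can be read off the reaction as drawn: `c1coc([C:7](/[CH:1]=[CH:8]\[CH:9]=[CH2:3])=[C:2]=[O:5])n1>>c1coc([C:7]2=[CH:1][CH:8]=[CH:9][CH2:3][C:2]2=[O:5])n1`. One new bond forms, C2-C3, joining the ketene carbon to the methylene end of the chain, and no bond breaks. C2-C7 drops to a single bond, C1-C8 drops to a single bond, and C9-C3 drops to a single bond. Meanwhile C7-C1 rises to a double bond and C8-C9 rises to a double bond. The atoms C7, C1, C8, C9, C3 and C2 make up the six-membered ring of the product, and the oxazole ring on C7 is drawn alike on both sides. As drawn, from left to right, this step is a six-electron ring closure of a dienylketene to a cyclohexa-2,4-dienone.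

The saddle point and the minima on both sides were optimised at B3LYP-D3(BJ)/def2-SVP, and every other level named below is a single point on those geometries. How high is the barrier at the geometry's own level, and what energy separates the two sides? Barriers are counted from the reactant at its lowest located minimum; unless something else is named they are given in electronic energy, in the gas phase, at B3LYP-D3(BJ)/def2-SVP. The ring closure has to pass a barrier in electronic energy above the reactant at its lowest located minimum at B3LYP-D3(BJ)/def2-SVP in the gas phase that comes to 9.0 kcal/mol. Between reactant and product the calculation finds a -27.1 kcal/mol reaction energy in electronic energy between the separate, relaxed molecules of the two sides at B3LYP-D3(BJ)/def2-SVP in the gas phase.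

What does B3LYP/6-31G(d) give for this saddle point? Its single points yield a barrier in electronic energy above the reactant at its lowest located minimum at B3LYP/6-31G(d)//B3LYP-D3(BJ)/def2-SVP in the gas phase that comes to 10.1 kcal/mol. For the two sides they yield a -27.0 kcal/mol reaction energy in electronic energy between the separate, relaxed molecules of the two sides at B3LYP/6-31G(d)//B3LYP-D3(BJ)/def2-SVP in the gas phase. How far does that barrier stand from the geometry's own level? Going from B3LYP-D3(BJ)/def2-SVP to B3LYP/6-31G(d)//B3LYP-D3(BJ)/def2-SVP, in electronic energy in the gas phase, raises the barrier, counted from the reactant at its lowest located minimum, by 1.1 kcal/mol.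

The next functional comes with two basis sets, beginning with the one just used. What does M06-2X/6-31G(d) give? The ring closure now has a barrier in electronic energy above the reactant at its lowest located minimum at M06-2X/6-31G(d)//B3LYP-D3(BJ)/def2-SVP in the gas phase that comes to 10.2 kcal/mol. The two sides are separated by a -29.6 kcal/mol reaction energy in electronic energy between the separate, relaxed molecules of the two sides at M06-2X/6-31G(d)//B3LYP-D3(BJ)/def2-SVP in the gas phase. Going from B3LYP-D3(BJ)/def2-SVP to M06-2X/6-31G(d)//B3LYP-D3(BJ)/def2-SVP, in electronic energy in the gas phase, raises the barrier, counted from the reactant at its lowest located minimum, by 1.2 kcal/mol.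

And what of M06-2X/def2-TZVP, the same functional on the other basis set? Here the saddle point carries a barrier in electronic energy above the reactant at its lowest located minimum at M06-2X/def2-TZVP//B3LYP-D3(BJ)/def2-SVP in the gas phase that comes to 12.0 kcal/mol. Reactant and product stand apart by a -25.1 kcal/mol reaction energy in electronic energy between the separate, relaxed molecules of the two sides at M06-2X/def2-TZVP//B3LYP-D3(BJ)/def2-SVP in the gas phase. Going from B3LYP-D3(BJ)/def2-SVP to M06-2X/def2-TZVP//B3LYP-D3(BJ)/def2-SVP, in electronic energy in the gas phase, raises the barrier, counted from the reactant at its lowest located minimum, by 3.0 kcal/mol.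

Another functional can be tried on the basis set of the geometry's own level. What does PBE0-D3(BJ)/def2-SVP give? The step comes out with a barrier in electronic energy above the reactant at its lowest located minimum at PBE0-D3(BJ)/def2-SVP//B3LYP-D3(BJ)/def2-SVP in the gas phase that comes to 8.0 kcal/mol. For the two sides there is a -31.6 kcal/mol reaction energy in electronic energy between the separate, relaxed molecules of the two sides at PBE0-D3(BJ)/def2-SVP//B3LYP-D3(BJ)/def2-SVP in the gas phase. Going from B3LYP-D3(BJ)/def2-SVP to PBE0-D3(BJ)/def2-SVP//B3LYP-D3(BJ)/def2-SVP, in electronic energy in the gas phase, moves the barrier, counted from the reactant at its lowest located minimum, by 1.0 kcal/mol, which counts as about the same.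

One level remains, ωB97X-D/6-311+G(d,p), and what does it give? Its single points show a barrier in electronic energy above the reactant at its lowest located minimum at ωB97X-D/6-311+G(d,p)//B3LYP-D3(BJ)/def2-SVP in the gas phase that comes to 11.8 kcal/mol. Reactant and product are separated by a -27.6 kcal/mol reaction energy in electronic energy between the separate, relaxed molecules of the two sides at ωB97X-D/6-311+G(d,p)//B3LYP-D3(BJ)/def2-SVP in the gas phase. Going from B3LYP-D3(BJ)/def2-SVP to ωB97X-D/6-311+G(d,p)//B3LYP-D3(BJ)/def2-SVP, in electronic energy in the gas phase, raises the barrier, counted from the reactant at its lowest located minimum, by 2.8 kcal/mol.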